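Notes on one fluorinated, silylated diene, for later. What the forecaster could see: the structures, the bonds that change, the level, the medium and the question asked. What it could not see: any number from the calculation. The step as drawn is `C[Si](C)(C)[C:2]([CH2:6][CH2:7][C:1](F)=[CH2:8])=[CH2:4]>>C[Si](C)(C)[C:2](=[CH2:6])[CH2:4][CH2:8][C:1](F)=[CH2:7]`.

As drawn, from left to right, this step is a Cope rearrangement.

The molecules on the two sides of this step are the same, though atoms have changed places: the step is degenerate.

Reading the drawing first. In the reactant, C2 carries the trimethylsilyl group and is double-bonded to the methylene end C4. C1 carries the fluorine and is double-bonded to the methylene end C8. Between C2 and C1 stand the two methylene carbons C6 and C7, joined by C7-C6. In the step, C7-C6 breaks and C8-C4 forms. C8-C1 drops to a single bond and C1-C7 rises to a double bond. On the other side, C2-C4 drops to a single bond and C6-C2 rises to a double bond. The fluorine stays on C1 and the silyl group stays on C2.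

Now the forecaster's line of thought. The forecaster reasoned that a step with identical sides would have to be thermoneutral. The forecaster inferred that the transition state would then be central. It expected the breaking bond and the forming bond to have the same length. The forecaster argued that C1 and C2 would carry partial radical character at the transition state. It reasoned that the silyl group and the fluorine should each stabilise that character. Both groups should pull the transition state toward the compact side of the range. The forecaster judged neither group to be a strong conjugating substituent, and it expected only a moderate effect. The two changing bonds should then be somewhat shorter than in the parent chair. The barrier should lie somewhat under that of the unsubstituted parent diene.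

Now the calculation, geometry first. The optimised saddle point is a chair: the ring of six atoms C8, C1, C7, C6, C2 and C4 lies roughly as in the chair form of cyclohexane.

How long is the bond that breaks? The path opens with C7-C6 measuring 1.55 Å at the reactant end of the path, and the saddle point has C7-C6 measuring 1.87 Å at the transition state. The forecast of 1.93 Å for C7-C6 proved 0.06 Å too long, which counts as a hit.

And the bond that forms? The saddle point has C8-C4 measuring 1.85 Å, and the path closes with C8-C4 measuring 1.54 Å at the product end of the path. The blind forecast of 1.93 Å for C8-C4 at the transition state proved 0.08 Å too long, which counts as a hit. Side by side, C8-C4 at the transition state, 1.85 Å, and C7-C6, 1.87 Å, are about the same.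

The saddle point carries a single imaginary frequency of 530i cm-1. In that mode, C8-C4 makes up 48% of the stretching of the two forming and breaking bonds in the imaginary mode, and C7-C6 makes up 52% of the stretching of the two forming and breaking bonds in the imaginary mode. The path has a single stage.

How far have the bonds come at that point? By bond order is meant the Wiberg bond order in the IAO basis, by charge the IAO charge, at B3LYP-D3(BJ)/def2-SVP. The calculation has a C8-C4 bond order of 0.62 at the transition state and a C7-C6 bond order of 0.61. Around C1 the ring shows a C1-C7 bond order of 1.32 and a C8-C1 bond order of 1.32. Around C2 it shows a C6-C2 bond order of 1.34 and a C2-C4 bond order of 1.33. C8-C4 has covered 63% of the way to its product bond order, and C7-C6 has covered 38% of the way to its product bond order. At the transition state, C7-C6 is less advanced than C8-C4. On average the two forming and breaking bonds stand at 50% of their change in bond order at the transition state, with a synchronicity of 0.75 at the transition state. The blind forecast that the transition state would be central holds: this is a central transition state.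

Charges next, on the two atoms that get joined. The path opens with -0.36 e on C8 at the reactant end of the path and -0.27 e on C4, and the saddle point has -0.28 e on C8 at the transition state and -0.23 e on C4. The two atoms that part come after that. The path opens with -0.25 e on C7 at the reactant end of the path and -0.23 e on C6, and the saddle point has -0.28 e on C7 at the transition state and -0.23 e on C6.

That leaves the energies. For these, the level is B3LYP-D3(BJ)/def2-TZVP//B3LYP-D3(BJ)/def2-SVP in the gas phase, the energies are given in electronic energy and a barrier is counted from the reactant at its lowest located minimum, unless something else is named. Between the two ends the calculation has a 0.0 kcal/mol reaction energy in electronic energy between the reactant and the product, each at its lowest located minimum at B3LYP-D3(BJ)/def2-TZVP//B3LYP-D3(BJ)/def2-SVP in the gas phase.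

What does the medium do to the climb? Going from the gas phase to the SMD (solvation model based on density) continuum model of acetonitrile at B3LYP-D3(BJ)/def2-SVP, in electronic energy, moves the barrier, counted from the reactant at its lowest located minimum, by 0.7 kcal/mol: the two values count as about the same. Going from the gas phase to the SMD (solvation model based on density) continuum model of toluene at B3LYP-D3(BJ)/def2-SVP, in electronic energy, moves the barrier, counted from the reactant at its lowest located minimum, by 0.8 kcal/mol: the two values count as about the same.

Last, the height of the climb itself. One set of structures, the saddle point and the minima on both sides as optimised at B3LYP-D3(BJ)/def2-SVP, gives a barrier in electronic energy above the reactant at its lowest located minimum in the gas phase of 32.0 kcal/mol at B3LYP-D3(BJ)/def2-SVP, 34.5 kcal/mol at M06-2X/def2-TZVP, 30.4 kcal/mol at PBE0-D3(BJ)/def2-SVP, 36.3 kcal/mol at ωB97M-V/def2-TZVP and 32.5 kcal/mol at B3LYP-D3(BJ)/def2-TZVP. The blind forecast of 30.0 kcal/mol for the barrier in electronic energy above the reactant at its lowest located minimum at B3LYP-D3(BJ)/def2-TZVP//B3LYP-D3(BJ)/def2-SVP in the gas phase proved 2.5 kcal/mol too low.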